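Question: how high is the barrier of the step `CS[C@@H]1C[C@:7]2(c3ccccc3)[N:4]=[CH:6][C@H:2]1[N:8]=[N:3]2>>CS[C@@H]1C[C:7](c2ccccc2)=[N:4][CH:6]=[CH:2]1.[N:8]#[N:3]`, and what becomes of that figure as the kind of energy changes?

C7-N3 and N8-C2 are the bonds that break, and the drawing shows no new bond between atoms that were apart. In `CS[C@@H]1C[C@:7]2(c3ccccc3)[N:4]=[CH:6][C@H:2]1[N:8]=[N:3]2`, C7 carries the phenyl group and C2 a hydrogen. These two bridgehead carbons are linked through N3 and N8, through N4 and C6, and through the two carbons of the saturated bridge, one of which carries the methylthio group. With C7-N3 and N8-C2 broken, N3-N8 becomes the triple bond of `N#N`. In the remaining ring, C7-N4 rises to a double bond, C6-N4 drops to a single bond and C2-C6 rises to a double bond, which gives `CS[C@H]1C=CN=C(c2ccccc2)C1`, a six-membered ring.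

As drawn, from left to right, this step is a retro-Diels-Alder loss of dinitrogen from the bicyclic adduct of an azine and an alkene.

How high does the saddle point between these two ends lie, and how does its height read in each kind of energy?

The level is ωB97M-V/def2-TZVP//B3LYP-D3(BJ)/def2-SVP in the gas phase and the energies are given in electronic energy, unless something else is named; a barrier is counted from the reactant at its lowest located minimum. The climb from the reactant comes out as a barrier of 8.6 kcal/mol in electronic energy above the reactant at its lowest located minimum at ωB97M-V/def2-TZVP//B3LYP-D3(BJ)/def2-SVP in the gas phase.

Next in line is the zero-point energy of the vibrations. With that term, the step shows a barrier of 7.0 kcal/mol in electronic energy with zero-point energy above the reactant at its lowest located minimum at ωB97M-V/def2-TZVP//B3LYP-D3(BJ)/def2-SVP in the gas phase.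

The enthalpy of activation is the enthalpy difference between the saddle point and the reactant, which is the electronic energy difference corrected for zero-point energy and for thermal energy. In these terms, the step has a barrier of 7.2 kcal/mol in enthalpy above the reactant at its lowest located minimum at ωB97M-V/def2-TZVP//B3LYP-D3(BJ)/def2-SVP in the gas phase.

Free energy comes next, with the vibrations still taken as harmonic. The calculation places the step at a barrier of 6.7 kcal/mol in free energy (harmonic, 1 atm) above the reactant at its lowest located minimum at ωB97M-V/def2-TZVP//B3LYP-D3(BJ)/def2-SVP in the gas phase.

The treatment of the low modes is the next thing to change. The saddle point then stands at a barrier of 6.7 kcal/mol in free energy (low modes after Grimme, 1 atm) above the reactant at its lowest located minimum at ωB97M-V/def2-TZVP//B3LYP-D3(BJ)/def2-SVP in the gas phase.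

The standard state remains. For the harmonic treatment, the molar standard state gives a barrier of 6.7 kcal/mol in free energy (harmonic, 1 M) above the reactant at its lowest located minimum at ωB97M-V/def2-TZVP//B3LYP-D3(BJ)/def2-SVP in the gas phase. Its companion with the other treatment of the low modes is a barrier of 6.7 kcal/mol in free energy (low modes after Grimme, 1 M) above the reactant at its lowest located minimum at ωB97M-V/def2-TZVP//B3LYP-D3(BJ)/def2-SVP in the gas phase.

Where does the step lead?

The step has a reaction energy in electronic energy between the minima at the two ends of the path at ωB97M-V/def2-TZVP//B3LYP-D3(BJ)/def2-SVP in the gas phase that comes to -41.3 kcal/mol.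

The path also has a reaction energy in electronic energy between the minima at the two ends of the path at B3LYP-D3(BJ)/def2-SVP in the gas phase that comes to -41.7 kcal/mol.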